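`COC[C@H:9]1[CH2:2][C@H:1]2[CH:5]=[CH:11][C@@H:7]1[CH:8]=[CH:10]2`

A methoxymethyl group on C9 is the one substituent at the reacting atoms of `COC[C@H:9]1[CH2:2][C@H:1]2[CH:5]=[CH:11][C@@H:7]1[CH:8]=[CH:10]2>>COC[CH:9]=[CH2:2].[cH:1]1[cH:5][cH:11][cH:7][cH:8][cH:10]1`. As drawn, from left to right, this step is a retro-Diels-Alder loss of an alkene from a bicyclooctadiene to an arene. The reactant `COC[C@H:9]1[CH2:2][C@H:1]2[CH:5]=[CH:11][C@@H:7]1[CH:8]=[CH:10]2` is built on two bridgehead carbons, C1 and C7, each bearing one hydrogen. C1 is bonded to C2, C5 and C10, and C7 is bonded to C9, C11 and C8. Three two-carbon bridges therefore link the bridgeheads. One bridge is saturated: C2 is a methylene carbon bonded to C1, C9 is a methine carbon bonded to C7, and a single bond joins C2 and C9. The other two bridges are alkene units, C5-C11 and C8-C10, with C5 and C10 on C1 and with C11 and C8 on C7. Each of these four alkene carbons bears one hydrogen. Any two bridges close a six-membered ring, which gives three such rings in the skeleton. C1, C7 and C9 are stereocentres as drawn. The substituent on C9 is a methylene group bonded to an ether oxygen, and that oxygen carries a methyl group.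

Two bonds break, C1-C2 and C7-C9, and these are the two bonds that tie the saturated bridge to the bridgeheads. No bond to hydrogen changes, and no bond inside the methoxymethyl group changes. C9-C2 rises to a double bond in `[CH2:2]=[CH:9]COC`, where C2 is a terminal methylene carbon and C9 bears one hydrogen and the methoxymethyl group. C1, C5, C11, C7, C8 and C10 make up the new ring of `[cH:1]1[cH:5][cH:11][cH:7][cH:8][cH:10]1`, and each of them bears one hydrogen. In that ring C1-C5, C1-C10, C11-C7 and C7-C8 gain double-bond character, while C5-C11 and C8-C10, drawn double in the reactant, are aromatic ring bonds. Neither product has a stereocentre.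

Both barriers count from the reactant at its lowest located minimum, at B3LYP-D3(BJ)/def2-SVP, with geometries and harmonic frequencies of that level, as an ideal gas at 298.15 K and 1 atm; in this class one molecule passes through the saddle point. From electronic to Gibbs free energy a barrier adds three changes: zero-point energy, thermal enthalpy, and entropy times minus the temperature. The barrier goes from 30.0 kcal/mol in electronic energy to 27.4 kcal/mol in free energy: by -2.6 kcal/mol. By itself the entropy term is -0.5 kcal/mol: on one molecule's way to the saddle point, translation and nearly all rotation stay as they were. 113 reactions of the class are counted: their median correction is -3.0 kcal/mol, and four of five run from -3.4 kcal/mol to -2.7 kcal/mol; here it lies over that range. Among these reactions a correction of -3.0 kcal/mol brought the electronic barrier to the one in free energy, within a margin of 0.4 kcal/mol, in at least four cases in five. Here: 27.0 kcal/mol with the median correction, 27.4 kcal/mol by the calculation: 0.4 kcal/mol apart, inside the margin; the margin is the longer of that range's two sides from the median, so a reaction beyond the end nearer the median can still lie inside it.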